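`O=[C:8]1[NH:7][CH:2](O)[CH2:3]1`

The reacting atoms C2, C3, C8 and N7 form a ring of four atoms at the saddle point of `O=[C:8]1[NH:7][CH:2](O)[CH2:3]1>>O[CH:2]=[CH2:3].O=[C:8]=[NH:7]`. The bonds that change in this step: a carbon-carbon bond breaks, a carbon-nitrogen bond breaks, a carbon-carbon single bond becomes a double bond and a carbon-nitrogen single bond becomes a double bond; the members of its class, steps that start from one molecule, drawn from two public data sets and recomputed here, share this pattern. In the steps of one class the same bonds change and the same ones share an atom; the members have at most 9 non-hydrogen atoms. The reactant, `O=[C:8]1[CH2:3][CH:2](O)[NH:7]1`, is a cyclic amide whose ring, as drawn, has four members: C8 is the carbonyl carbon, joined to N7 and to C3; N7 carries one hydrogen and is joined to C2; C2 carries a hydroxyl group and one hydrogen and is joined to C3, a methylene carbon. The hydroxyl oxygen on C2 and the carbonyl oxygen on C8 are the only atoms other than hydrogen outside the ring. Two bonds of the ring are lost: C3-C8 breaks and C2-N7 breaks, and these two bonds share no atom. In the other two ring bonds, C2-C3 rises to a double bond and N7-C8 rises to a double bond. Two molecules stand in place of the ring: the enol `[CH2:3]=[CH:2]O`, vinyl alcohol, in which C2 bears the hydroxyl group on its new double bond to the methylene end C3, and isocyanic acid, `[NH:7]=[C:8]=O`, in which C8 bears its oxygen and a new double bond to N7, which keeps its hydrogen. One level throughout, B3LYP-D3(BJ)/def2-SVP, gas phase, geometries and harmonic frequencies included; in this class one molecule passes through the saddle point; each barrier is taken from the minimum at the reactant end of the path. To the electronic barrier is added the change in zero-point energy, the energy that a molecule's vibrations keep even at absolute zero. In electronic energy the barrier is 40.8 kcal/mol, with zero-point energy 38.7 kcal/mol: this step's correction comes to -2.1 kcal/mol. In the 77 steps counted for this class the median correction is -3.1 kcal/mol, four in five from -3.9 kcal/mol to -1.9 kcal/mol; this step's correction lies inside that range. A margin of 1.2 kcal/mol around the electronic barrier less 3.1 kcal/mol took in at least four in five of these steps: keep it for a further step. Applied here the rule yields 37.7 kcal/mol, the calculation 38.7 kcal/mol; that leaves 1.0 kcal/mol, which is inside the margin.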